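`FC(F)(F)[C:1]([CH:8]=[CH2:4])=[CH2:3].C/[N:6]=[CH:5]/C1CC1`

I read a set like this the way I read a reagent list: group by group, starting with what sits on the reacting atoms. The imine `C/[N:6]=[CH:5]/C1CC1` is the partner in all four members. It has a methyl group on N6 and a cyclopropyl group on C5. The diene has two methylene ends, C3 and C4, with C1 and C8 between them. C8 carries a hydrogen, and C1 carries the group that varies. C1 is bonded directly to C3, and it reaches C4 only through C8.

The whole step, written out for the trifluoromethyl member, is `FC(F)(F)[C:1]([CH:8]=[CH2:4])=[CH2:3].C/[N:6]=[CH:5]/C1CC1>>C[N:6]1[CH2:3][C:1](C(F)(F)F)=[CH:8][CH2:4][C@@H:5]1C1CC1`. The other three members start from the dienes `[CH2:4]=[CH:8][C:1](=[CH2:3])OC` (methoxy), `[CH2:4]=[CH:8][C:1](=[CH2:3])Cl` (chloro) and `[CH2:4]=[CH:8][C:1](=[CH2:3])F` (fluoro). In every member two bonds form, C3-N6 and C4-C5, and the reacting atoms make a ring of six atoms at the transition state. As drawn, C8-C1 rises to a double bond. C1-C3 drops to a single bond, C4-C8 drops to a single bond, and C5-N6 drops to a single bond.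

What differs is the atom that ties the group to C1. The trifluoromethyl member puts a carbon there, and that carbon carries three fluorines. The methoxy member puts an oxygen there, and that oxygen carries a methyl group. The chloro and fluoro members put a halogen straight on C1, and those two dienes differ in that one atom alone. So the four fall into three kinds by the attached atom: carbon, oxygen and halogen.

Two things are open for anyone planning to make these rings. How high is the climb for each diene? And which other quantity moves along with that climb from one member to the next?

To begin with the energies, unless something else is named, an energy here is an electronic energy at ωB97M-V/def2-TZVP on geometries from B3LYP-D3(BJ)/def2-SVP in the gas phase and a barrier is counted from the separated molecules. For the four dienes, in rising order of the barrier in electronic energy above the separated molecules at ωB97M-V/def2-TZVP//B3LYP-D3(BJ)/def2-SVP in the gas phase: the trifluoromethyl member, 17.9 kcal/mol; the chloro member, 24.4 kcal/mol; the fluoro member, 27.9 kcal/mol; the methoxy member, 30.6 kcal/mol. The spread across the set is a range of 12.7 kcal/mol between the lowest and the highest value of the barrier in electronic energy above the separated molecules at ωB97M-V/def2-TZVP//B3LYP-D3(BJ)/def2-SVP in the gas phase in the series.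

Now the reaction energies. In the calculation, in rising order of the reaction energy in electronic energy between the separate, relaxed molecules of the two sides at ωB97M-V/def2-TZVP//B3LYP-D3(BJ)/def2-SVP in the gas phase: the trifluoromethyl member, -36.1 kcal/mol; the chloro member, -33.8 kcal/mol; the fluoro member, -32.1 kcal/mol, and the methoxy member, -31.7 kcal/mol, about the same. Does the reaction energy go along with the barrier here?

Among the four members, in every pair that differs in both, the lower barrier in electronic energy above the separated molecules at ωB97M-V/def2-TZVP//B3LYP-D3(BJ)/def2-SVP in the gas phase goes with the lower reaction energy between the separate, relaxed molecules of the two sides; in one further pair the barrier differs though the reaction energy does not.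

The two new bonds come next. For them and for the atoms they join, charges are IAO charges and bond orders are Wiberg bond orders in the IAO basis, at B3LYP-D3(BJ)/def2-SVP. How far has C4-C5 got at the saddle point in each member? C4-C5 has covered 12% of the way to its product bond order at the transition state of the trifluoromethyl member, and C4-C5 has covered 36% of the way to its product bond order at the transition state of the methoxy member. C4-C5 has covered 19% of the way to its product bond order at the transition state of the chloro member, and C4-C5 has covered 24% of the way to its product bond order at the transition state of the fluoro member. Does that share for C4-C5 go along with the barrier?

Among the four members, in every pair that differs in both, the lower barrier in electronic energy above the separated molecules at ωB97M-V/def2-TZVP//B3LYP-D3(BJ)/def2-SVP in the gas phase goes with the smaller share of its change in bond order that C4-C5 has made at the transition state; in one further pair the barrier differs though that share does not.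

The other new bond is C3-N6, the one that starts at the methylene carbon bonded to C1. For this bond, in rising order of the share of its change in bond order that C3-N6 has made at the transition state: the methoxy member, 48%; the fluoro member, 55%, and the chloro member, 56%, and the trifluoromethyl member, 57%, about the same.

Now the two new bonds against each other, member by member. At the transition state of the trifluoromethyl member, C4-C5 is less advanced than C3-N6, and C3-N6 is further along than C4-C5 at the transition state of the chloro member. In the calculation, C3-N6 is further along than C4-C5 at the transition state of the fluoro member.

Where on the path does each transition state stand? The transition state of the trifluoromethyl member is early, and the transition state of the chloro member is early. For the other two, the transition state of the fluoro member is early, and the transition state of the methoxy member is central.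

That leaves the charges on the four atoms that end up in the new bonds. C3 is the methylene end bonded to C1. In rising order of the charge on C3 at the transition state: the methoxy member, -0.23 e; the fluoro member, -0.19 e; the chloro member, -0.16 e, and the trifluoromethyl member, -0.15 e, about the same. C4 is the methylene end bonded to C8. In rising order of the charge on C4 at the transition state: the chloro member, -0.36 e, and the trifluoromethyl member, -0.36 e, and the fluoro member, -0.35 e, about the same; the methoxy member, -0.31 e. C5 is the imine carbon with the cyclopropyl group. In rising order of the charge on C5 at the transition state: the fluoro member, -0.01 e, and the methoxy member, -0.01 e, and the chloro member, 0.00 e, about the same; the trifluoromethyl member, 0.03 e. N6 is the imine nitrogen with the methyl group, and it takes on the new bond to C3. In rising order of the charge on N6 at the transition state: the methoxy member, -0.24 e; the fluoro member, -0.18 e, and the chloro member, -0.17 e, about the same; the trifluoromethyl member, -0.14 e. Does the charge on N6 go along with the barrier?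

Among the four members, in every pair that differs in both, the lower barrier in electronic energy above the separated molecules at ωB97M-V/def2-TZVP//B3LYP-D3(BJ)/def2-SVP in the gas phase goes with the less negative charge on N6 at the transition state; in one further pair the barrier differs though that charge does not.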